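`c1ccc([CH:1]=[N+:4]=[N-:9])cc1.FC(F)(F)[C:5]#[CH:2]>>FC(F)(F)[C:5]1=[CH:2][N:9]=[N:4][C@@H:1]1c1ccccc1`

`O=S(=O)(c1ccccc1)[CH:1]=[N+:4]=[N-:9].FC(F)(F)[C:5]#[CH:2]>>O=S(=O)(c1ccccc1)[C@H:1]1[N:4]=[N:9][CH:2]=[C:5]1C(F)(F)F`

One class holds both reactions shown: taken from left to right as drawn, either one is a 1,3-dipolar cycloaddition of a diazo compound to an alkyne.

The phenyl member and the phenylsulfonyl member share their alkyne: C5 carries the trifluoromethyl group, C2 carries a hydrogen, and a triple bond joins the two. They also share the diazo chain, with C1 bound to N4 and N4 bound to the end nitrogen N9. On the left-hand side of each reaction stand two separate molecules, the diazo compound and the alkyne. On the right-hand side stands one molecule, with a ring of five atoms in which C1 is bound to N4, N4 to N9, N9 to C2, C2 to C5 and C5 to C1.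

The right-hand side has two bonds that the left-hand side lacks, the same two in both members. C1-C5 forms, joining the diazo carbon to the alkyne carbon that bears the trifluoromethyl group. N9-C2 forms, joining the end nitrogen to the alkyne carbon that bears the hydrogen. No link between two atoms is gone outright. C1-N4 drops to a single bond. C5-C2, a triple bond on the left, is a double bond on the right. The plus and minus charges drawn on N4 and N9 are gone as well.

The one group that is changed stands on C1, on both sides of each reaction, and C1 is an atom whose bonds change. In the phenyl member, a carbon of the benzene ring is bound to C1. In the phenylsulfonyl member, a sulfur atom is bound to C1, and that sulfur carries two oxygens and the benzene ring.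

Reaction energies are ranked with their signs, the more negative being the lower, and not ranked at 1.0 kcal/mol or less apart; one definition serves both members: right-hand side less left-hand side, taken between the separate, relaxed molecules of the two sides; the four reaction energies are electronic energies, computed for the gas phase; the four numbers rest on the structures optimised at B3LYP-D3(BJ)/def2-SVP.

For the reaction energy at B3LYP-D3(BJ)/def2-SVP the calculation returns -54.5 kcal/mol for the phenyl member and -59.6 kcal/mol for the phenylsulfonyl member: a difference of 5.1 kcal/mol, and the phenylsulfonyl member lies lower.

The reaction energies at ωB97M-V/def2-TZVP are -57.7 kcal/mol (the phenyl member) and -56.9 kcal/mol (the phenylsulfonyl member); neither is named as the lower, since 0.8 kcal/mol is too close to call.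

The difference, the phenylsulfonyl member's reaction energy less the phenyl member's, is what a formal exchange would cost or give: the phenylsulfonyl member's reaction forwards together with the phenyl member's backwards.

From B3LYP-D3(BJ)/def2-SVP to ωB97M-V/def2-TZVP, -3.2 kcal/mol is the shift of the phenyl member's reaction energy and +2.7 kcal/mol that of the phenylsulfonyl member's; the difference between the two changes by 5.9 kcal/mol, from -5.1 kcal/mol to +0.8 kcal/mol.

For 566 counted pairs from 491 reactions of the class, this change of level shifts a reaction energy by 2.5 kcal/mol and the difference within a pair by 0.5 kcal/mol, median sizes; in eight pairs out of ten the difference changes by at most 1.4 kcal/mol; for the 448 pairs that can be ranked at B3LYP-D3(BJ)/def2-SVP, the ranking at ωB97M-V/def2-TZVP is the same in 405, reversed in 11 and too close to call in 32; the pairs counted for the class include this pair.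

If a pair is a new one of this class, estimate the difference at ωB97M-V/def2-TZVP by the one at B3LYP-D3(BJ)/def2-SVP; eight times out of ten the two lie within 1.4 kcal/mol; the lower member stays the lower in 405 of 448 pairs that can be ranked; single reaction energies are shifted at least twice as much, 2.5 kcal/mol against 0.5 kcal/mol in the median; the 1.4 kcal/mol reflects how the differences scatter, not how accurate either level is.

The rule, applied to this pair, misses by 5.9 kcal/mol, outside the 1.4 kcal/mol allowed; and a ranking is possible at B3LYP-D3(BJ)/def2-SVP (the phenylsulfonyl member lower) but not at ωB97M-V/def2-TZVP.

How often such an estimate holds was counted on some computed cases of the class; for further cases it may hold less often.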